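On seeing `C[C:5]1(C)O[CH:1]=[C:4](O)[C:6]1=[O:2]` beside `C[C:5]1(C)O[C@@H:1]1[C:4](O)=[C:6]=[O:2]`, the forecaster thought of a shift of the quaternary carbon C5 from one end of a three-carbon chain to the other. The drawn structures say this much. In the reactant, C5 carries two methyl groups and sits in a five-membered ring between the ring oxygen and the carbonyl carbon C6. C6 is bonded to C4, which bears the hydroxyl group, and C4 is doubly bonded to C1, the carbon next to the ring oxygen. In the product C5-C6 breaks and C5-C1 forms, so that C5, C1 and the oxygen make a three-membered ring. The rest of the old ring hangs from C1 as a chain. In that chain C4-C1 drops to a single bond and C6-C4 rises to a double bond, cumulated with the double bond from C6 to O2.

The forecaster reasoned that the product should lie above the reactant in energy, since a conjugated five-membered ring would be traded for a small ring and a cumulated carbonyl group. It reasoned further that the two methyl groups on C5 could support some positive character on the migrating carbon, and that the hydroxyl group on C4 could push electron density toward C1. These aids were expected to soften the climb only slightly, because the forecaster judged a shift of this type to be thermally unfavourable in itself. A very high barrier was therefore expected. From the energy cost of the product the forecaster inferred that the transition state should look like the product. The breaking bond was expected to be stretched well beyond its starting length, and the new bond was expected to be fairly short already.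

The geometry of the saddle point comes before any energy. Of the five labelled atoms, four form a ring at the saddle point, and one changing bond lies outside it. The optimised structure has a single imaginary frequency of 642i cm-1, and in that mode C5-C1 makes up 60% of the stretching of the two forming and breaking bonds in the imaginary mode. The bond to be made is the natural starting point. At the saddle point the calculation finds a C5-C1 distance of 1.85 Å at the transition state, to be set against a C5-C1 distance of 1.48 Å at the product end of the path. On this length, the blind forecast of 2.02 Å for C5-C1 at the transition state came out 0.17 Å too long. The bond to be given up starts from a C5-C6 distance of 1.53 Å at the reactant end of the path, and the saddle point shows a C5-C6 distance of 2.26 Å at the transition state. The forecast of 2.20 Å for C5-C6 came out 0.06 Å too short, which counts as a hit.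

Lengths tell only part of how far the bonding has changed, and bond orders add to them. A word on definitions: by bond order is meant the Wiberg bond order in the IAO basis, by charge the IAO charge, at B3LYP-D3(BJ)/def2-SVP. The two bonds at C5 appear with a C5-C1 bond order of 0.50 at the transition state and a C5-C6 bond order of 0.24. In the chain that becomes the cumulated unit, the computed values are a C6-C4 bond order of 1.46, a C6-O2 bond order of 1.90 and a C4-C1 bond order of 1.15. Expressed as progress, C5-C1 has covered 53% of the way to its product bond order, and C5-C6 has covered 74% of the way to its product bond order. On average the two forming and breaking bonds stand at 64% of their change in bond order, and the analysis assigns a synchronicity of 0.83 at the transition state. As to the course of the path, along the path the bonds change in one stage. Concerning the place of the saddle point between the two minima, the blind forecast that the transition state would be late holds: the saddle point is late.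

The energies remain. Their convention is as follows: barriers are counted from the minimum at the reactant end of the path; unless something else is named they are given in electronic energy, in the gas phase, at ωB97M-V/def2-TZVP//B3LYP-D3(BJ)/def2-SVP. Between the two ends, the computed profile has a reaction energy in electronic energy between the minima at the two ends of the path at ωB97M-V/def2-TZVP//B3LYP-D3(BJ)/def2-SVP in the gas phase that comes to 44.8 kcal/mol. For the height of the saddle point three functionals are available on the same geometries. One of them yields a barrier of 87.6 kcal/mol in electronic energy above the minimum at the reactant end of the path at B3LYP-D3(BJ)/def2-SVP in the gas phase. A second yields a barrier of 86.8 kcal/mol in electronic energy above the minimum at the reactant end of the path at M06-2X/def2-TZVP//B3LYP-D3(BJ)/def2-SVP in the gas phase. The third, the reference of this discussion, yields a barrier of 87.9 kcal/mol in electronic energy above the minimum at the reactant end of the path at ωB97M-V/def2-TZVP//B3LYP-D3(BJ)/def2-SVP in the gas phase. For this quantity, the blind forecast of 50.0 kcal/mol for the barrier in electronic energy above the minimum at the reactant end of the path at ωB97M-V/def2-TZVP//B3LYP-D3(BJ)/def2-SVP in the gas phase came out 37.9 kcal/mol too low.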